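The forecaster thought at once of charge: a neutral pair on one side of the arrow, a cation and an anion on the other. The reaction as drawn is `n12c(=O)n([n:4][n:1]c1c(C(=O)N)nc2)-c1cccc2c1cccc2.[CH3:6][Br:2]>>c1c(c2ccccc2cc1)-n1[n+:4]([CH3:6])[n:1]c2c(ncn2c1=O)C(=O)N.[Br-:2]`. The step is a displacement of halide from an alkyl halide by a pyridine-type nitrogen. The substrate is a fused bicycle of a five-membered and a six-membered ring, with the carboxamide group on the five-membered ring. In the six-membered ring, N4 is bonded to N1 and to the nitrogen that bears the naphthyl group. The bromomethane carries its bromine on C6. N4-C6 forms and C6-Br2 breaks.

The forecaster reasoned that only the attraction between the two partners would offset the growing charge separation. It reasoned that N4 would be a poor nucleophile in an electron-deficient fused ring system. It expected repulsion from the lone pair on N1, and it thought that the ring carbonyl would draw density away. It expected a penalty from the naphthyl group on the neighbouring nitrogen. The forecaster judged that polarisability and the substrate dipole would moderate the cost a little. It expected a barrier above that of a simple pyridine with the same halide. The forecaster reasoned that a weak nucleophile would push the transition state later. Nitrogen would have to bond strongly before bromide left, in the forecaster's view. It expected C6-Br2 to stretch at the saddle point and N4-C6 to have progressed as well.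

For what comes next, gas-phase electronic energy is meant, counted from the isolated molecules, except where stated. The origin of the coordinates and energies is a neural network potential named OrbMol v2.

How high is the step? The calculation arrives at a barrier of 38.2 kcal/mol. The blind forecast of 38.0 kcal/mol for the barrier turned out 0.2 kcal/mol too low. One starting conformer lies behind the barrier.

Now the two changing bonds. The charges and the Wiberg bond orders come from GFN2-xTB. On the side of the leaving bromide, the calculation yields C6-Br2 of length 1.94 Å at the reactant end. Beside it stand a bond order of 0.24 for C6-Br2 in the transition state and C6-Br2 measuring 2.64 Å at the saddle point. The forecast of 2.55 Å for C6-Br2 was 0.09 Å too short.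

The ring bond next to the reacting nitrogen carries a bond order of 1.49 for N4-N1. Between the partners, the substrate has given up charge at the saddle point, and the bromomethane has taken up charge at the saddle point.

The forming bond remains, with N4-C6 of length 1.46 Å at the product end of the path. The computed saddle point has a bond order of 0.65 for N4-C6 in the transition structure, with N4-C6 at 1.76 Å at the saddle. The forecast of 1.95 Å for N4-C6 came out 0.19 Å too long. The potential mimics ωB97M-V in def2-TZVPD.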